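The ring of atoms in which the bonds change has six carbons, four from a diene and two from an amide: `C/[CH:6]=[CH:2]\[CH:5]=[CH2:9].CN(C)C(=O)[CH:8]=[CH2:1]>>CN(C)C(=O)[C@H:8]1[CH2:9][CH:5]=[CH:2][C@H:6](C)[CH2:1]1`. The diene is an open chain of four carbons, C6, C2, C5 and C9, with a double bond at each end of the chain. C9 is a plain methylene end, and C6 carries a methyl group that stands cis to C5 across its double bond. The amide is an acrylamide: C8 and C1 share a double bond, C1 is a methylene end, and C8 carries the dimethylamide group through its carbonyl carbon. The transition state taken up here is endo, with the amide's carbonyl group s-cis to the C8-C1 double bond. C9-C8 forms at one end of the diene and C6-C1 forms at the other, closing the ring with two new carbon-carbon bonds. C5-C2 rises to a double bond, while C9-C5, C2-C6 and C8-C1 each drop to a single bond. The product is a cyclohexene in which C8 now bears the dimethylamide group and C6 the methyl group, with the methylene C1 between them.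

The numbers of 31 reactions of our own computing, each, as drawn, a Diels-Alder reaction, stand together on a card (a summary in numbers, counted over reactions of one class) of this reaction's class; they all pair a 1-substituted open-chain diene with a monosubstituted alkene; the card takes, of each reaction, the path that puts the dienophile's carbonyl, cyano or nitro group on its double bond endo (under the diene, towards its two inner carbons) and places the carbon that bears it 1,3 to the diene's substituted carbon on the new ring. Energies are electronic energies at ωB97M-V/def2-TZVP//B3LYP-D3(BJ)/def2-SVP in the gas phase; a barrier counts from the separated molecules. The barriers on the card centre on a median of 18.5 kcal/mol and, for eight of ten, stay between 14.6 kcal/mol and 22.4 kcal/mol. On its own members, one left out at a time, the card's estimate errs by 3.6 kcal/mol on the mean and stays within two kcal/mol for 10% of them. The other members' median gives this reaction 17.6 kcal/mol. The calculation on this reaction itself puts the barrier at 22.3 kcal/mol. This reaction's barrier falls at the upper edge of the span of eight of ten of the card's barriers, within 0.1 kcal/mol of that end. The estimate stands 4.7 kcal/mol too low, which is larger than the 3.6 kcal/mol that the card errs by on the mean. The card tells the two forming bonds by their length: in each of its reactions the shorter one and the longer one; at the saddle point, the card has the shorter forming bond (C6-C1 here) between 2.06 Å and 2.15 Å in eight of ten reactions and estimates 2.11 Å; calculated: 2.09 Å; the card has the longer forming bond (C9-C8 here) between 2.33 Å and 2.52 Å in eight of ten reactions and estimates 2.42 Å; calculated: 2.45 Å.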